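Question: for the addition of the hydrogen molecule to `C=C(C)C1NC1N`, which bonds change, how far has each come at the saddle point, and how high is the barrier?

The labelled reaction is `C[C:6](=[CH2:3])[CH:8]1N[CH:1]1N.[H][H]>>C[C:6]([CH3:3])=[CH:8]N[CH2:1]N`. The carbon partner holds a three-membered ring made of C1, C8 and a nitrogen atom. C1 carries an amino group outside the ring. C8 is bonded to C6, and C6 bears a methyl group and a double bond to the methylene carbon C3. The other partner is the hydrogen molecule, Ha bonded to Hb.

Comparing the two sides gives the list of changes. C1-Ha forms and C3-Hb forms. Ha-Hb breaks, and the ring bond C1-C8 breaks, so the product `C[C:6]([CH3:3])=[CH:8]N[CH2:1]N` is an open chain. C3-C6 drops to a single bond, and C6-C8 rises to a double bond. The reacting atoms Hb, Ha, C1, C8, C6 and C3 form a ring of six atoms at the transition state.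

What would one expect from the structures alone? The forecaster pictured the step as the addition of hydrogen to the two ends of a conjugated diene, with the ring bond expected to play the part of the second double bond. The forecaster reasoned that opening the small ring should help the step. It reasoned that the nitrogen atoms on C1 should steady the electron deficiency expected there as the ring bond weakens. The forecaster held that splitting the hydrogen molecule between two unlike carbon ends should still be costly, and it guessed a barrier above that of a simple pericyclic rearrangement. The forecaster thought that cleavage of the ring bond should be what prepares C1 to accept Ha, so it expected the ring bond to be largely broken and the new bond from C1 to hydrogen still long.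

Now the geometry. The calculation gives a saddle point with C1-Ha at 1.68 Å and C3-Hb at 1.58 Å and Ha-Hb at 0.96 Å and C1-C8 at 2.05 Å at the transition state. On the ring bond, the forecast of 2.05 Å for C1-C8 came out exactly right, which counts as a hit. On the new bond at C1, the forecast of 1.45 Å for C1-Ha came out 0.23 Å too short. Between the two forming bonds, C1-Ha at the transition state, 1.68 Å, is longer than C3-Hb, 1.58 Å.

How far has each bond come? For what comes next, the bond orders are of Wiberg's kind, in the IAO basis and the charges are IAO charges, at B3LYP-D3(BJ)/def2-SVP on the data set's geometries. The calculation gives C1-Ha with a bond order of 0.37 at the transition state and C3-Hb with a bond order of 0.38. For the two breaking bonds, the bond order of Ha-Hb at the transition state, 0.52, is larger than that of C1-C8, 0.29. Expressed as shares of each change: C1-C8 has made 69% of its change in bond order at the transition state, and C1-Ha has made 39% of its change in bond order. On which of these two is further along: the blind forecast that C1-C8 would be further along than C1-Ha at the transition state holds: at the transition state, C1-Ha is less advanced than C1-C8. The two forming bonds can be set side by side as well: at the transition state, C3-Hb and C1-Ha are about equally far along. For the hydrogen molecule, Ha-Hb has made 48% of its change in bond order at the transition state. The carbon skeleton between C3 and C8 shows C3-C6 with a bond order of 1.35 and C6-C8 with a bond order of 1.51. As to where the saddle point stands between the two sides, on average the four forming and breaking bonds stand at 49% of their change in bond order, and the transition state is central.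

Does charge pile up at the ends of the opened ring bond? The calculation gives 0.07 e on C1 at the transition state and -0.07 e on C8.

Only now the energies. In this answer energies are given in electronic energy at B3LYP-D3/TZVP in the gas phase, unless something else is named, and a barrier is counted from the separate reactants, each as the data set optimised it on its own. The energies are the RGD1 data set's own, at B3LYP-D3/TZVP; the set assigned the saddle point to this reaction with a trained classifier and reports no path followed from it at a DFT level; bond orders and charges are ours, at B3LYP-D3(BJ)/def2-SVP on the data set's geometries. For the forward direction the calculation gives a barrier of 53.5 kcal/mol in electronic energy at B3LYP-D3/TZVP in the gas phase (above the separate reactants, each as the data set optimised it on its own). On the height, the blind forecast of 45.0 kcal/mol for the barrier in electronic energy at B3LYP-D3/TZVP in the gas phase (above the separate reactants, each as the data set optimised it on its own) came out 8.5 kcal/mol too low. Comparing the two sides, the calculation gives a reaction energy of -45.4 kcal/mol in electronic energy at B3LYP-D3/TZVP in the gas phase (between the molecules of the two sides, each as the data set optimised it on its own). For the way back the calculation gives a reverse barrier of 98.9 kcal/mol in electronic energy at B3LYP-D3/TZVP in the gas phase (above the product as the data set optimised it on its own).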